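The bonds to be made and broken are named by the atom labels of the drawn reaction, `O=C(C(F)(F)F)[CH2:4][c:1]1[n:8][o:6][c:3](=O)[o:2]1>>O=C(C(F)(F)F)[CH2:4][N:8]=[C:1]=[O:2].O=[C:3]=[O:6]`. The step drawn here, read from left to right, is a loss of carbon dioxide from a dioxazolone to an isocyanate (the Lossen type). The left side holds a single molecule, `O=C([CH2:4][c:1]1[n:8][o:6][c:3](=O)[o:2]1)C(F)(F)F`, built on a five-membered ring of two carbons, two oxygens and one nitrogen, with a carbonyl oxygen outside the ring on one of the carbons and a side chain on the other. The right side holds two molecules: `[O:2]=[C:1]=[N:8][CH2:4]C(=O)C(F)(F)F`, an open-chain isocyanate, and `O=[C:3]=[O:6]`, carbon dioxide. One new bond appears on the product side: C4-N8 forms, between the methylene carbon C4 and the ring nitrogen N8. C4-C1 breaks, which detaches that methylene carbon from the ring carbon C1. N8-O6 breaks, and C3-O2 breaks, which opens the ring at two places. C1-O2 rises to a double bond, and O6-C3 rises to a double bond. The atoms N8, C1 and O2 make up the isocyanate group of the product, while C3, O6 and the carbonyl oxygen from outside the ring make up the carbon dioxide. C4 carries a trifluoroacetyl group, and N8 bears no substituent outside the ring in the reactant. The geometries, the harmonic frequencies and the energies all come from one level, B3LYP-D3(BJ)/def2-SVP in the gas phase; in this class one molecule becomes two; both reaction energies are differences between the separate, relaxed molecules of the two sides, product side less reactant side; 298.15 K, every species an ideal gas at 1 atm. The electronic reaction energy of this step, -42.1 kcal/mol, becomes -56.0 kcal/mol in free energy: the correction amounts to -13.9 kcal/mol. -12.7 kcal/mol is the entropy term by itself: splitting one molecule into two trades vibration for translation and rotation; beside the entropy term stands -1.2 kcal/mol of zero-point energy and thermal enthalpy. Across all classes, over 8,144 computed steps in which one molecule becomes two (none larger than 24 non-hydrogen atoms), -15.1 kcal/mol is the median correction, and from -17.1 kcal/mol to -13.3 kcal/mol lie four in five; where no class is known, take 15.1 kcal/mol off the electronic reaction energy and keep a margin of 2.0 kcal/mol. That margin comes from the steps counted, most of which lose a small molecule, and does not hold for every class: many steps that split a molecule take off about 18 kcal/mol. Within the class, over 256 counted steps, the correction has its median at -14.1 kcal/mol; -14.6 kcal/mol to -13.7 kcal/mol holds four of five; this step's own correction lies inside that range. With the class known, take 14.1 kcal/mol off a further step's electronic reaction energy to get the one in free energy, with a margin of 0.5 kcal/mol, that range's farthest reach from its median; the margins told here describe the correction's spread, not the reaction energy's accuracy. The coarser rule, worked on this step, gives -57.2 kcal/mol where the calculation has -56.0 kcal/mol: 1.2 kcal/mol apart, inside the coarser rule's margin of 2.0 kcal/mol. The class's rule, worked likewise: -42.1 kcal/mol less 14.1 kcal/mol gives -56.2 kcal/mol, 0.2 kcal/mol from the computed -56.0 kcal/mol, inside the class's margin of 0.5 kcal/mol; of the two the class's rule lands nearer.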